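`F[B-:6](F)([CH2:1][CH:7]=[CH2:8])[N+:9](C1CCC1)=[CH2:3]>>F[B:6](F)[N:9](C1CCC1)[CH2:3][CH2:8][CH:7]=[CH2:1]`

`COC(=O)C[N+:9]([B-:6](F)(F)[CH2:1][CH:7]=[CH2:8])=[CH2:3]>>COC(=O)C[N:9]([B:6](F)F)[CH2:3][CH2:8][CH:7]=[CH2:1]`

Read from left to right, both reactions drawn here are of one class: each is a transfer of the allyl group from boron to the imine carbon within the adduct of an allylborane with an imine, over a ring of six, giving an aminoborane.

What stays the same in both is the core. B6 carries two fluorines and an allyl group attached through C1, with C7 next along and C8 as the end carbon of the alkene. B6 is also bonded to N9, which stands in a double bond to the methylene carbon C3. As drawn, boron has a formal negative charge and nitrogen a formal positive one. The bond changes are the same in the cyclobutyl member and the (methoxycarbonyl)methyl member: C8-C3 forms and C1-B6 breaks. In the same step C8-C7 drops to a single bond, C7-C1 rises to a double bond, and N9-C3 drops to a single bond. The one thing changed is the third group on N9. In the cyclobutyl member that is a four-membered carbon ring, bonded to N9 through one ring carbon. In the (methoxycarbonyl)methyl member it is a methylene carbon carrying a methyl ester. Either group sits on N9, next to C3, where the new carbon bond forms, and next to B6, where a carbon bond is lost. Each product is a neutral aminoborane: N9 holds its group, B6 with two fluorines, and C3, now the start of a four-carbon chain that ends in the alkene between C7 and C1.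

The energies at both levels rest on the geometries optimised at B3LYP-D3(BJ)/def2-SVP; no lower barrier is named where the two lie within 1.0 kcal/mol; either member's barrier starts from the reactant at its lowest located minimum; electronic energy and the gas phase apply to every barrier here. Each member's transition state is a boat; the chair paths are not compared here. At M06-2X/def2-TZVP, the cyclobutyl member has a barrier of 17.1 kcal/mol and the (methoxycarbonyl)methyl member one of 12.3 kcal/mol; between the two lies a gap of 4.8 kcal/mol, the (methoxycarbonyl)methyl member being the lower. The cyclobutyl member comes to a barrier of 18.3 kcal/mol at ωB97M-V/def2-TZVP, the (methoxycarbonyl)methyl member to one of 13.7 kcal/mol, a gap of 4.6 kcal/mol with the (methoxycarbonyl)methyl member as the lower. Going from M06-2X/def2-TZVP to ωB97M-V/def2-TZVP, the barrier of the cyclobutyl member moves by +1.2 kcal/mol, that of the (methoxycarbonyl)methyl member by +1.4 kcal/mol; with its sign, as the (methoxycarbonyl)methyl member's barrier less the cyclobutyl member's, the gap reads -4.8 kcal/mol and then -4.6 kcal/mol: a move of 0.2 kcal/mol. Taking the counted pairs of the class together, 182 pairs of 134 reactions, a barrier's move has a median size of 0.9 kcal/mol, a gap's move one of 0.2 kcal/mol, and eight of ten gaps move by no more than 0.4 kcal/mol; taken over the 130 pairs whose gap is called at M06-2X/def2-TZVP: the same order at ωB97M-V/def2-TZVP in 127, the other order in none, too close to call in 3; the class's count takes in this pair too. When a further pair of the class is taken up, the gap at M06-2X/def2-TZVP stands for the gap at ωB97M-V/def2-TZVP, give or take 0.4 kcal/mol in eight cases of ten; against a gap's 0.2 kcal/mol, a barrier's own median move is 0.9 kcal/mol: twice as much or more; none of these numbers says how accurate either level is. This pair's own move of the gap, 0.2 kcal/mol, lies within the 0.4 kcal/mol that covers eight cases of ten; and the order stands: the lower barrier is the (methoxycarbonyl)methyl member's at M06-2X/def2-TZVP and at ωB97M-V/def2-TZVP.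

How often such an estimate holds was counted on some computed cases of the class; for further cases it may hold less often.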